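The question: for the reaction `C[C:7]#[N+:8][S-:3].COC(=O)O[CH:9]=[C:1](C)C>>COC(=O)O[C@@H:9]1[S:3][N:8]=[C:7](C)[C:1]1(C)C`, which bonds change, what does the transition state look like, and how high is the barrier?

The forecaster could see the structures and the bonds that change; it could see no number of the calculation. The same drawing is the starting point here.

The step drawn here, read from left to right, is a 1,3-dipolar cycloaddition of a nitrile sulfide to an alkene.

Partner A is `C[C:7]#[N+:8][S-:3]`, which bears S3, C7 and N8, and partner B is `COC(=O)O[CH:9]=[C:1](C)C`, which bears C1 and C9.

In partner A, C7 carries a methyl group and stands in a triple bond to N8, while N8 bears the formal positive charge and S3 the formal negative charge. In partner B, C9 carries one hydrogen and the methyl carbonate group through an oxygen, and C1 carries two methyl groups. C9 and C1 are joined by a double bond. The drawing adds two new bonds, C7-C1 and S3-C9. C7-N8 drops to a double bond, and C1-C9 drops to a single bond. The product `COC(=O)O[C@@H]1SN=C(C)C1(C)C` holds a five-membered ring.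

The forecast started from the barrier. The forecaster reasoned that nitrile sulfides would be reactive dipoles. It expected a quaternary centre at C1 to add some cost, with the two methyl groups already in place on that carbon. That cost should lift the barrier somewhat above the one for a simple terminal alkene, the forecaster concluded.

The lengths came next. The forecaster expected the strongest frontier-orbital match at the pair C7 and C1, and it expected the shorter of the two distances there. It reasoned that a carbon-sulfur bond would end up longer than a carbon-carbon bond. S3-C9 should therefore stand at the longer distance at the transition state.

The look of the transition state came last. The forecaster expected the strong release of energy in the step to pull the transition state toward the reactants. It judged that the partial bonding would still make the transition state central.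

Now the calculation. The path has a single stage, and its saddle point has a single imaginary frequency of 389i cm-1. C7-C1 makes up 81% of the stretching of the two forming bonds in the imaginary mode, and S3-C9 makes up 19% of the stretching of the two forming bonds in the imaginary mode.

The optimised saddle point has a C7-C1 distance of 2.24 Å at the transition state, and the forecast of 2.30 Å for C7-C1 is 0.06 Å longer than the calculated value and counts as a hit.

For the sulfur end of the new ring, the structure has an S3-C9 distance of 2.73 Å. The forecast of 2.50 Å for S3-C9 is 0.23 Å shorter than the calculated value.

The closed ring has a C7-C1 distance of 1.54 Å at the product end of the path and an S3-C9 distance of 1.84 Å.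

How far have the bonds come at the saddle point? The bond orders are of Wiberg's kind, in the IAO basis and the charges are IAO charges, at B3LYP-D3(BJ)/def2-SVP. The new bonds stand as C7-C1 with a bond order of 0.29 at the transition state and S3-C9 with a bond order of 0.26. The two old multiple bonds stand as C7-N8 with a bond order of 2.18 and C1-C9 with a bond order of 1.52. C7-C1 has made 31% of its change in bond order, and S3-C9 has made 27% of its change in bond order. The two forming bonds have made 29% of their change in bond order on average, and the computed structure has a synchronicity of 0.93 at the transition state. The blind forecast that the transition state would be central does not hold: the transition state is early.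

The charges belong beside this account. The path opens with a charge of -0.15 e on S3 at the reactant end of the path, and the saddle point has a charge of -0.01 e on S3 at the transition state. At the other end of the dipole, the path opens with a charge of 0.13 e on C7 at the reactant end of the path, and the saddle point has a charge of 0.11 e on C7 at the transition state.

That leaves the energies. Unless something else is named, an energy here is an electronic energy with zero-point energy at ωB97M-V/def2-TZVP on geometries from B3LYP-D3(BJ)/def2-SVP in the gas phase, and a barrier is counted from the complex of the two partners.

Across the whole step the calculation gives a reaction energy of -40.5 kcal/mol in electronic energy with zero-point energy between the minima at the two ends of the path at ωB97M-V/def2-TZVP//B3LYP-D3(BJ)/def2-SVP in the gas phase.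

Going from the gas phase to the SMD (solvation model based on density) continuum model of toluene at B3LYP-D3(BJ)/def2-SVP, in electronic energy, raises the barrier, counted from the separated molecules, by 2.9 kcal/mol. Going from the gas phase to the SMD (solvation model based on density) continuum model of acetonitrile at B3LYP-D3(BJ)/def2-SVP, in electronic energy, raises the barrier, counted from the separated molecules, by 3.7 kcal/mol.

The height of the climb itself closes the answer: the barrier in electronic energy with zero-point energy above the complex of the two partners in the gas phase, always with the saddle point and the minima on both sides as optimised at B3LYP-D3(BJ)/def2-SVP, comes to 17.6 kcal/mol at B3LYP-D3(BJ)/def2-SVP, 20.8 kcal/mol at M06-2X/def2-TZVP, 16.3 kcal/mol at PBE0-D3(BJ)/def2-SVP, 21.3 kcal/mol at ωB97X-D/def2-TZVP and 20.1 kcal/mol at ωB97M-V/def2-TZVP.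

The blind forecast of 15.0 kcal/mol for the barrier in electronic energy with zero-point energy above the complex of the two partners at ωB97M-V/def2-TZVP//B3LYP-D3(BJ)/def2-SVP in the gas phase lies 5.1 kcal/mol under the calculated value.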